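`CCOC(=O)[C:3]#[N+:9][S-:4].C[C:5](C)=[CH:2]OC(F)(F)F`

Two bonds have to be made and none is drawn as breaking: C3-C2 forms and S4-C5 forms in `CCOC(=O)[C:3]#[N+:9][S-:4].C[C:5](C)=[CH:2]OC(F)(F)F>>CCOC(=O)[C:3]1=[N:9][S:4][C:5](C)(C)[C@@H:2]1OC(F)(F)F`.

The step drawn here, read from left to right, is a 1,3-dipolar cycloaddition of a nitrile sulfide to an alkene.

The nitrile sulfide, `CCOC(=O)[C:3]#[N+:9][S-:4]`, has C3 triply bonded to N9 and N9 bonded to the terminal S4. N9 carries the formal positive charge and S4 the formal negative charge. C3 also carries an ethyl ester group, attached through the carbonyl carbon. The alkene, `C[C:5](C)=[CH:2]OC(F)(F)F`, has C5 doubly bonded to C2. C5 carries two methyl groups, and C2 carries one hydrogen and the oxygen of a trifluoromethoxy group.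

C3-N9 is drawn triple in the nitrile sulfide and double in the product, where the formal charges are gone. C2-C5 drops to a single bond. The product, `CCOC(=O)[C:3]1=[N:9][S:4][C:5](C)(C)[C@@H:2]1OC(F)(F)F`, is a five-membered ring of C3, N9, S4, C5 and C2, with one nitrogen, one sulfur and three carbons. The orientation as drawn joins the carbon bearing the ester group to the carbon bearing the oxygen, and the sulfur to the carbon bearing the two methyl groups. C2 is drawn as a stereocentre in the product, with a defined configuration.

The level is B3LYP-D3(BJ)/def2-SVP throughout, and the kind of energy is electronic; no structure was relaxed in a solvent model: each such model acts on the gas-phase geometries as they are; the zero of every barrier is the separated molecules. This step's barrier is 3.7 kcal/mol in the gas phase and 4.8 kcal/mol in a conductor-like polarizable continuum model of acetonitrile; the shift with the change of medium is +1.1 kcal/mol. Looking at all 570 counted steps of this class, the same change of medium shifts the barrier by +2.6 kcal/mol in the median, and by +1.7 kcal/mol to +4.4 kcal/mol in eight of ten; this step belongs to those counted and lies below that span. Where a further step of this class comes in, the class's rule gives that step's barrier in the conductor-like model of acetonitrile as the one in the gas phase plus 2.6 kcal/mol; the margin on that is 1.8 kcal/mol (so far does the span reach from its median); that margin is on the change of medium alone; with 1.8 kcal/mol of margin on 2.6 kcal/mol, eight cases of ten share the sign of the shift, while its size runs from +1.7 kcal/mol to +4.4 kcal/mol. This step's barrier by the rule is 3.7 kcal/mol plus 2.6 kcal/mol, which is 6.3 kcal/mol, and the calculation in the conductor-like model of acetonitrile has 4.8 kcal/mol, so that 1.5 kcal/mol lies between the two, inside the margin; had nothing been added, only 1.1 kcal/mol would lie between the two: this step is served better without the rule; the margin goes by the span's longer side, so a step past the end that lies nearer the median may still be inside it.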